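Bonds at stake in `C[C:3](C)=[O+:8][O-:2].COc1cccc([SH:1])c1>>COc1cccc([S:1][C:3](C)(C)[O:8][OH:2])c1`: C3-S1 and O2-H1 to make, S1-H1 to break. As drawn, from left to right, this step is an addition of the S-H bond of a single thiol molecule across a carbonyl oxide, computed in the gas phase.

Left side, molecule one: `C[C:3](C)=[O+:8][O-:2]`, the carbonyl oxide, drawn as a three-atom chain C3, O8, O2 with a formal plus charge on O8 and a formal minus charge on the end oxygen O2. Two methyl groups sit at C3, and this carbon carries no hydrogen. Left side, molecule two: `COc1cccc([SH:1])c1`, the thiol, a benzene ring with S1 on one ring carbon and a methoxy group meta to it. H1 is the one hydrogen on S1.

Right side: one molecule, `COc1cccc([S:1][C:3](C)(C)[O:8][OH:2])c1`, a hydroperoxide. The new C3-S1 bond is the link between the two molecules of the left side, and it puts S1 between the ring and C3. S1-H1 is lost, and the former H1 is now bound to O2 through the new O2-H1 bond, which makes O2 the end of a hydroperoxy group on O8. C3-O8 drops to a single bond. C3 has three neighbours on the left and four on the right. The product is drawn with no formal charges, and S1 bears no hydrogen in it.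

Both reaction energies are differences between the separate, relaxed molecules of the two sides, product side less reactant side; the level is B3LYP-D3(BJ)/def2-SVP in the gas phase, for geometries and harmonic frequencies too; in this class two molecules become one; free energies are for ideal gases at 298.15 K, each species at 1 atm; the entropy term of a correction is minus that temperature times the change of entropy, so a loss of entropy gives it a plus sign. A correction of +17.6 kcal/mol leads from this step's reaction energy of -43.1 kcal/mol in electronic energy to -25.5 kcal/mol in free energy. By itself the entropy term is +13.6 kcal/mol: of two molecules' translation and rotation only one molecule's is left in the product; the rest of the correction, +4.0 kcal/mol, is zero-point energy and thermal enthalpy. For the 30,148 computed steps of whatever class in which two molecules become one, the largest with 28 non-hydrogen atoms, the correction has a median of +18.1 kcal/mol, and four in five lie between +16.0 kcal/mol and +19.8 kcal/mol; for a step whose class is not counted, that gives the rule by the count of molecules: electronic reaction energy plus 18.1 kcal/mol, margin 2.1 kcal/mol. That margin comes from the classes counted, most of them cycloadditions, and does not hold for every class: many steps that join two molecules add only about 15 kcal/mol. Taken by itself, this class has 92 counted steps with a median correction of +17.8 kcal/mol, and +17.0 kcal/mol to +19.1 kcal/mol holds four in five; this step lies inside that range. On a further step of the class the estimate of the reaction energy in free energy is its electronic reaction energy plus 17.8 kcal/mol, with a margin of 1.3 kcal/mol, that range's farthest reach from its median, which covers at least four in five of the counted steps; such a margin covers the correction alone and says nothing of how accurate either reaction energy is. Worked on this step, the rule by the count of molecules gives -25.0 kcal/mol; the calculation has -25.5 kcal/mol; the two lie 0.5 kcal/mol apart, inside the count's margin of 2.1 kcal/mol. The class's rule on this step: -43.1 kcal/mol plus 17.8 kcal/mol gives -25.3 kcal/mol, which lies 0.2 kcal/mol from the computed -25.5 kcal/mol, inside the class's margin of 1.3 kcal/mol; of the two the class's rule lands nearer.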